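The task is to state what "the barrier" of the step `[CH:5]#[N+:9][NH-:3].CC(C)(C)C[C:4]#[CH:8]>>CC(C)(C)C[c:4]1[nH:3][n:9][cH:5][cH:8]1` is, given that one saddle point carries several correct numbers.

In `[CH:5]#[N+:9][NH-:3]`, C5 carries one hydrogen and is triply bonded to N9, which bears the formal positive charge. N3, the other neighbour of N9, carries one hydrogen and the formal negative charge. In `CC(C)(C)C[C:4]#[CH:8]` the triple bond joins C8, which carries one hydrogen, to C4, which carries a methylene group bonded to a tert-butyl group. The new bonds must be C5-C8 and N3-C4, and the product `CC(C)(C)C[c:4]1[nH:3][n:9][cH:5][cH:8]1` is a five-membered ring of N3, N9, C5, C8 and C4, with the alkyl group on C4.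

The step drawn here, read from left to right, is a 1,3-dipolar cycloaddition of a nitrile imine to an alkyne.

How high does the calculation place the saddle point? What does each kind of energy make of that figure, and what depends on the place where the count starts?

Here the level is ωB97M-V/def2-TZVP//B3LYP-D3(BJ)/def2-SVP in the gas phase, energies are told in electronic energy and a barrier is measured from the separated molecules, save where something else is named. On this footing the step has a barrier of 9.8 kcal/mol at ωB97M-V/def2-TZVP//B3LYP-D3(BJ)/def2-SVP in the gas phase, in electronic energy, above the separated molecules.

Zero-point energy is the next term, and with it the step shows a barrier of 10.7 kcal/mol at ωB97M-V/def2-TZVP//B3LYP-D3(BJ)/def2-SVP in the gas phase, in electronic energy with zero-point energy, above the separated molecules. Enthalpy comes next, with a barrier of 10.3 kcal/mol at ωB97M-V/def2-TZVP//B3LYP-D3(BJ)/def2-SVP in the gas phase, in enthalpy, above the separated molecules. The calculation then places a barrier of 21.6 kcal/mol at ωB97M-V/def2-TZVP//B3LYP-D3(BJ)/def2-SVP in the gas phase, in free energy (harmonic, 1 atm), above the separated molecules on the step.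

The treatment of low modes after Grimme gives each vibration an entropy between that of a harmonic oscillator and that of a free rotor, the softer the vibration the closer to the rotor, while zero-point energy and enthalpy stay harmonic. This treatment brings a barrier of 22.2 kcal/mol at ωB97M-V/def2-TZVP//B3LYP-D3(BJ)/def2-SVP in the gas phase, in free energy (low modes after Grimme, 1 atm), above the separated molecules.

The standard state is the last choice among the kinds of energy. Changing it gives a barrier of 19.7 kcal/mol at ωB97M-V/def2-TZVP//B3LYP-D3(BJ)/def2-SVP in the gas phase, in free energy (harmonic, 1 M), above the separated molecules. The same change in the low-mode treatment gives a barrier of 20.3 kcal/mol at ωB97M-V/def2-TZVP//B3LYP-D3(BJ)/def2-SVP in the gas phase, in free energy (low modes after Grimme, 1 M), above the separated molecules.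

From where is the barrier counted? With a second starting point the step has a barrier of 14.8 kcal/mol at ωB97M-V/def2-TZVP//B3LYP-D3(BJ)/def2-SVP in the gas phase, in electronic energy, above the complex of the two partners. Its free-energy counterpart is a barrier of 16.9 kcal/mol at ωB97M-V/def2-TZVP//B3LYP-D3(BJ)/def2-SVP in the gas phase, in free energy (harmonic, 1 atm), above the complex of the two partners.

How far apart do the two zeros lie? Counted from the complex of the two partners the barrier in electronic energy at B3LYP-D3(BJ)/def2-SVP in the gas phase is 6.7 kcal/mol higher than counted from the separated molecules. One caution: in a basis of this size each partner borrows the other's basis functions once the two are close, which lowers the complex and the transition state by a few kcal/mol against the separated molecules (basis-set superposition).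

What remains is where the step leads. The step has a reaction energy of -103.3 kcal/mol at B3LYP-D3(BJ)/def2-SVP in the gas phase, in electronic energy, between the minima at the two ends of the path. The same path has a reaction energy of -105.9 kcal/mol at ωB97M-V/def2-TZVP//B3LYP-D3(BJ)/def2-SVP in the gas phase, in electronic energy, between the minima at the two ends of the path.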